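`FC(F)(F)[C:5]#[N+:8][O-:1].COC(=O)[C:3](Cl)=[CH2:9]`

As drawn, a trifluoromethyl group sits on C5 of the nitrile oxide `FC(F)(F)[C:5]#[N+:8][O-:1]`; C5 is triply bonded to N8, and N8 carries O1. The alkene `COC(=O)[C:3](Cl)=[CH2:9]` bears two groups on one carbon, C3: a chlorine atom and a methyl ester group. Its other carbon, C9, is a methylene end with two hydrogens. The step as drawn is `FC(F)(F)[C:5]#[N+:8][O-:1].COC(=O)[C:3](Cl)=[CH2:9]>>COC(=O)[C@:3]1(Cl)[O:1][N:8]=[C:5](C(F)(F)F)[CH2:9]1`. As drawn, from left to right, this step is a 1,3-dipolar cycloaddition of a nitrile oxide to an alkene.

The product `COC(=O)[C@:3]1(Cl)[O:1][N:8]=[C:5](C(F)(F)F)[CH2:9]1` is one molecule with a five-membered ring made up of O1, N8, C5, C9 and C3. Two bonds form. C5-C9 joins the nitrile oxide carbon to the methylene end of the alkene, and O1-C3 joins the oxygen to the carbon bearing the chlorine atom and the ester group. C5-N8 is triple on the left of the drawing and double on the right, and C9-C3 drops to a single bond. The formal positive charge on N8 and the formal negative charge on O1 are gone from the product. In the product C3 carries four different groups, namely O1, C9, the chlorine atom and the ester carbon, and the drawing specifies its configuration.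

Each reaction energy is taken between the separate, relaxed molecules of the two sides; all energies are electronic energies in the gas phase; only the level of the energy changes: the geometries are those of B3LYP-D3(BJ)/def2-SVP. This step's reaction energy reads -51.4 kcal/mol at M06-2X/def2-TZVP and -55.2 kcal/mol at ωB97M-V/def2-TZVP, a shift of -3.8 kcal/mol. Within the class, over 1,539 counted steps, the shift has its median at -4.3 kcal/mol; -5.1 kcal/mol to -3.3 kcal/mol holds eight of ten; this step, one of those counted, lies inside that span. Given a further step of the class, take 4.3 kcal/mol off the value at M06-2X/def2-TZVP, and the result estimates its reaction energy at ωB97M-V/def2-TZVP, usually to within 1.0 kcal/mol, that span's farthest reach from its median; what the margin covers is the shift's spread among the counted steps, not the error of either level. On this step: -51.4 kcal/mol less 4.3 kcal/mol gives -55.7 kcal/mol, where ωB97M-V/def2-TZVP gives -55.2 kcal/mol, 0.5 kcal/mol away, inside the margin.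

How often such an estimate holds was counted on some computed cases of the class; for further cases it may hold less often.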